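Let us put the starting molecule on the board: `C/[N:2]=[C:3](\C)[O:6][c:5]1ccc(OC)cc1`. Ring carbon C5 carries O6, and a methoxy group sits para to C5 on the same ring. O6 is bonded to C3, C3 carries a methyl group and is double-bonded to N2, and N2 carries a methyl group of its own. Now the product beside it: `COc1cc[c:5]([N:2](C)[C:3](C)=[O:6])cc1`. The ring now stands on N2, and C3 still carries its methyl group. Reading across the arrow, C5-N2 forms and C5-O6 breaks, O6-C3 rises to a double bond, and C3-N2 drops to a single bond.

Let us hear what a forecaster made of these structures with no calculation in hand. The forecaster pictured the lone pair on N2 attacking C5 as the ring leaves O6. The forecaster reasoned that the methoxy group would raise electron density at C5 and resist that attack. It thought the nitrogen would be a modest nucleophile. It thought O6 would be a reasonable leaving group and no excellent one. The forecaster argued that the geometry would force the attack through a tight arrangement of N2, C3, O6 and C5. The forecaster concluded that all of this would mean a high barrier. The forecaster reasoned that substitution at an aromatic carbon would bond the nucleophile first, with C5-N2 forming ahead of C5-O6 breaking. It reasoned that the methoxy group would disfavour a genuine anionic intermediate, so it expected one stage for the whole path. The forecaster judged that the transition state would stand central between reactant and product.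

Now we walk the path from the reactant end, and we fix our terms at the board. The level is B3LYP-D3(BJ)/def2-SVP in the gas phase and the energies are given in electronic energy, unless something else is named; a barrier is counted from the minimum at the reactant end of the path. The charges are IAO charges and the bond orders are of Wiberg's kind, in the IAO basis.

Look at the ring carbon and its two partners, N2 and O6. At 23% of the stretch of the path in which the bonds change the electronic energy at B3LYP-D3(BJ)/def2-SVP in the gas phase is 33.9 kcal/mol above the minimum at the reactant end of the path, with C5-N2 at 2.04 Å (bond order 0.20), C5-O6 at 1.56 Å (0.80).

Where on this stretch does the top of the climb stand? The transition state lies at 44% of the stretch of the path in which the bonds change.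

And what does the top cost us? The calculation arrives at a barrier in electronic energy above the minimum at the reactant end of the path at B3LYP-D3(BJ)/def2-SVP in the gas phase that comes to 43.3 kcal/mol. Beside it we write a barrier in electronic energy above the minimum at the reactant end of the path at ωB97M-V/def2-TZVP//B3LYP-D3(BJ)/def2-SVP in the gas phase that comes to 44.2 kcal/mol. For the height of the climb, the blind forecast of 44.0 kcal/mol for the barrier in electronic energy above the minimum at the reactant end of the path at B3LYP-D3(BJ)/def2-SVP in the gas phase came out 0.7 kcal/mol too high, which counts as a hit.

Just beyond the top we return to the same two bonds on the ring carbon. At 48% of the stretch of the path in which the bonds change the electronic energy at B3LYP-D3(BJ)/def2-SVP in the gas phase is 42.9 kcal/mol above the minimum at the reactant end of the path, with C5-N2 at 1.83 Å (bond order 0.55), C5-O6 at 1.79 Å (0.47). Now the place of the saddle point on the path: the blind forecast that the transition state would be central holds: judged by how far the bond changes have come, the transition state is central.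

Each of the two bonds has its own midpoint on this stretch, and we can mark both on the board. C5-N2 is half changed at 46% of the stretch of the path in which the bonds change, and C5-O6 is half changed at 47% of that stretch. That leaves the sequence at the ring carbon: the blind forecast that C5-N2 would change before C5-O6 along the path stays open: the calculation does not settle it. The forecast that the path would run in one stage holds: the path has a single stage.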